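`FC(F)(F)[C:8]([CH:6]=[CH2:2])=[CH2:1].O=C1C=CC(=O)[CH:4]=[C:7]1Br>>O=C1C=CC(=O)[C@H:4]2[CH2:1][C:8](C(F)(F)F)=[CH:6][CH2:2][C@@:7]12Br`

`CO[C:8]([CH:6]=[CH2:2])=[CH2:1].O=C1C=CC(=O)[CH:4]=[C:7]1Br>>CO[C:8]1=[CH:6][CH2:2][C@:7]2(Br)C(=O)C=CC(=O)[C@@H:4]2[CH2:1]1`

One class holds both reactions shown: taken from left to right as drawn, either one is a Diels-Alder reaction.

The trifluoromethyl member and the methoxy member differ in a single group: the substituent on C8 of the open-chain partner is a trifluoromethyl group in the one and a methoxy group in the other. The left-hand side of each reaction holds two molecules. One is a chain of four carbons, C1, C8, C6 and C2, with double bonds at C8-C1 and C2-C6 and a single bond at C6-C8. The other is a six-membered ring with two carbonyl groups; one of its two carbon-carbon double bonds is C7-C4, with a bromine atom on C7 and a hydrogen atom on C4. The right-hand side holds one molecule of two fused six-membered rings, which share C7-C4. Two bonds form, C2-C7 and C1-C4, and they close the new ring of C1, C8, C6, C2, C7 and C4. The double bonds at C2-C6, C8-C1 and C7-C4 are gone: each drops to a single bond, and C6-C8 rises to a double bond. The changed group sits on C8 on both sides, on an atom whose bonds change. On the left-hand side, C8 is a carbon of the double bond C8-C1, next to C1, the atom that carries the new bond C1-C4. On the right-hand side, C8 is a ring carbon of the double bond C6-C8, still next to C1 and separated from C2 by C6.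

Lower means more negative or less positive, and a lower member is named only where the two differ by more than 1.0 kcal/mol; for both members the reaction energy is taken between the separate, relaxed molecules of the two sides, right-hand side less left-hand side; the four numbers rest on the structures optimised at B3LYP-D3(BJ)/def2-SVP, on which the harmonic frequencies are computed at the same level; the level B3LYP-D3(BJ)/def2-SVP and the gas phase are common to the four reaction energies; each free energy is that of ideal gases at 1 atm and 298.15 K; where two molecules become one, the free motion of two is traded for vibration in one, and the entropy so lost puts the reaction energy in free energy above the electronic one.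

The trifluoromethyl member has a reaction energy of -47.6 kcal/mol in electronic energy, the methoxy member one of -45.3 kcal/mol; the difference comes to 2.3 kcal/mol, and the lower value belongs to the trifluoromethyl member.

The reaction energies in free energy are -28.8 kcal/mol (the trifluoromethyl member) and -26.2 kcal/mol (the methoxy member): a difference of 2.6 kcal/mol, and the trifluoromethyl member lies lower.

Subtracting the trifluoromethyl member's reaction energy from the methoxy member's gives the energy of a formal exchange: the methoxy member's reaction forwards, the trifluoromethyl member's backwards.

The shifts from electronic energy to free energy are +18.8 kcal/mol (the trifluoromethyl member) and +19.1 kcal/mol (the methoxy member); the difference between the two changes by 0.3 kcal/mol, from +2.3 kcal/mol to +2.6 kcal/mol.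

For 3,577 pairs from 3,821 reactions of the class, a pair's difference changes by a median of 0.4 kcal/mol, against 18.9 kcal/mol for a reaction energy alone, both as sizes; in eight pairs out of ten the change is 0.8 kcal/mol or less; of 2,301 pairs with a lower member in electronic energy, that member is still the lower in free energy in 2,071, the other one in none, and the call is too close in 230; this pair was itself counted.

If a further pair from the class is to be judged, the difference in free energy can be put equal to the one in electronic energy, a rule that is off by 0.8 kcal/mol or less eight times out of ten; the lower member stays the lower in 2,071 of 2,301 pairs that can be ranked; the 0.4 kcal/mol of a difference compares with 18.9 kcal/mol for a reaction energy on its own: at least double; the counts compare one setting with the other and give no verdict on the harmonic treatment.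

The rule, applied to this pair, misses by 0.3 kcal/mol, within the 0.8 kcal/mol allowed; in electronic energy as in free energy, the lower reaction energy belongs to the trifluoromethyl member.

How often such an estimate holds was counted on some computed cases of the class; for further cases it may hold less often.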